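`CC(C)(C)/[CH:7]=[CH:2]/[CH2:5][Se@@:4](C)=[O:1]`

In the reactant, selenium Se4 carries a methyl group, the doubly bonded oxygen O1 and the methylene carbon C5; C5 is joined to the alkene carbon C2, and the other alkene carbon, C7, bears a tert-butyl group. The reaction as drawn is `CC(C)(C)/[CH:7]=[CH:2]/[CH2:5][Se@@:4](C)=[O:1]>>CC(C)(C)[C@H:7]([O:1][Se:4]C)[CH:2]=[CH2:5]`. The step drawn here, read from left to right, is a [2,3]-sigmatropic rearrangement of an allylic sulfoxide or selenoxide (the Mislow-Evans type). C2 and C7 each carry one hydrogen, and their double bond is drawn trans, with the tert-butyl group and C5 on opposite sides. Se4 is drawn with a defined configuration. The reacting atoms are O1, Se4, C5, C2 and C7, linked as a chain in that sequence, with O1 at one end and C7 at the other. The C5-Se4 bond breaks, and the C7-O1 bond forms between the two ends of that chain. The Se4-O1 bond drops to a single bond. The C2-C5 bond rises to a double bond, and the C7-C2 bond drops to a single bond. At the saddle point the reacting atoms form a ring of five atoms. The methyl group on Se4 and the tert-butyl group on C7 take no part in these bond changes. New in the product are a terminal vinyl group on C7 and an oxygen bridge from C7 to Se4. C7 is now a saturated stereocentre, drawn with a defined configuration, and bears the tert-butyl group, a hydrogen, O1 and C2, while Se4 bears the methyl group and O1. Electronic energies in the gas phase, barriers from the reactant at its lowest located minimum; both levels on geometries from B3LYP-D3(BJ)/def2-SVP. From B3LYP-D3(BJ)/def2-SVP to ωB97M-V/def2-TZVP this step's barrier goes from 7.1 kcal/mol to 14.8 kcal/mol: by +7.7 kcal/mol. The 63 steps of its class computed alike show +12.1 kcal/mol in the median for that change, eight of ten between +7.2 kcal/mol and +13.2 kcal/mol: this step lies inside that span. A next step of this class computed alike: its barrier at B3LYP-D3(BJ)/def2-SVP plus the class's median, give or take 4.9 kcal/mol, is what to expect at ωB97M-V/def2-TZVP: it held in eight of ten or more of these steps. For this step too the sum came within the allowance: 19.2 kcal/mol, 4.4 kcal/mol from its barrier at ωB97M-V/def2-TZVP; without the median added the miss is 7.7 kcal/mol; this step is one of the 63 steps counted.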